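The bonds to be made and broken are named by the labels in `C/C(c1cccnc1)=[C:4]1/[CH2:6][C:7](=O)[O:1]1>>CC(c1cccnc1)=[C:4]=[CH2:6].O=[C:7]=[O:1]`. The step drawn here, read from left to right, is a loss of carbon dioxide from a 4-alkylidene beta-lactone to an allene. The two bonds that break are C6-C7 and O1-C4, both in the four-membered ring of the reactant `C/C(=[C:4]1/[CH2:6][C:7](=O)[O:1]1)c1cccnc1`. That ring runs from O1 to C4, C6 and C7 and back to O1. C7 is a carbonyl carbon: it carries an unlabelled carbonyl oxygen and is joined to the ring oxygen O1. C6 is a methylene carbon between C4 and C7. C4 has no hydrogen: it is bonded to O1 and C6 and carries a double bond out of the ring to a carbon bearing a methyl group and a pyridine ring, attached through the carbon next but one to the pyridine nitrogen. Once C6-C7 is broken, C4 is the only heavy atom bonded to C6. C6-C4 rises to a double bond. This gives the allene `[CH2:6]=[C:4]=C(C)c1cccnc1`, with a methylene end at C6. Once O1-C4 is broken, C7 is the only partner of O1. C7-O1 rises to a double bond. This gives the carbon dioxide `O=C=O`. No structure was relaxed in a solvent model: each such model acts on the gas-phase geometries as they are; barriers are told in electronic energy, at B3LYP-D3(BJ)/def2-SVP; each barrier stands above the reactant at its lowest located minimum. This step's barrier is 47.7 kcal/mol in the gas phase and 45.6 kcal/mol in a conductor-like polarizable continuum model of acetonitrile: a change of -2.1 kcal/mol. In the class as counted, 60 steps, the same change of medium shifts the barrier by -2.1 kcal/mol in the median, and by -3.6 kcal/mol to -0.5 kcal/mol in eight of ten; this step belongs to those counted and lies within that span. As for a further step of this class, take 2.1 kcal/mol off its barrier in the gas phase to estimate the one in the conductor-like model of acetonitrile, plus or minus 1.6 kcal/mol (so far does the span reach from its median); the margin is on the shift alone, not on how true the continuum model is; at 1.6 kcal/mol the margin is over half of the median's 2.1 kcal/mol: the rule says which way the barrier shifts rather than how far. Put to this step, the rule gives 47.7 kcal/mol less 2.1 kcal/mol, or 45.6 kcal/mol: to the tenth the barrier computed in the conductor-like model of acetonitrile; the barrier in the gas phase, left as it is, lies 2.1 kcal/mol from the value computed in the conductor-like model of acetonitrile.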